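Let us begin with what the two paths share. On the board we have the same two molecules for both, `C/[N:2]=[N+:4](\C)[N-:9]C1CC1` and `FC(F)[C:5]#[CH:3]`. Read the first one along its chain of three nitrogens: N2 carries a methyl group, N4 in the middle carries a methyl group and the positive formal charge, and N9 carries the negative formal charge and the cyclopropyl group. The second molecule is a terminal alkyne: C3 bears the hydrogen, and C5 bears the difluoromethyl group.

Each end of the nitrogen chain has to find one alkyne carbon, so a five-membered ring closes, with three nitrogens and two carbons in it. Two new bonds form on either path. N2-N4 drops to a single bond, and the alkyne's triple bond ends up as the double bond of the ring. All the formal charges are gone in the drawn product. Those things stay fixed, whichever way round the alkyne arrives.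

The fork lies in that orientation. Path 1 joins N2 to C3 and N9 to C5: `C/[N:2]=[N+:4](\C)[N-:9]C1CC1.FC(F)[C:5]#[CH:3]>>C[N:2]1[N:4](C)[N:9](C2CC2)[C:5](C(F)F)=[CH:3]1`. Its product is `C[N:2]1[CH:3]=[C:5](C(F)F)[N:9](C2CC2)[N:4]1C`, where the carbon with the difluoromethyl group is bonded to the nitrogen with the cyclopropyl group. Path 2 swaps the partners, joining N2 to C5 and N9 to C3: `C/[N:2]=[N+:4](\C)[N-:9]C1CC1.FC(F)[C:5]#[CH:3]>>C[N:2]1[N:4](C)[N:9](C2CC2)[CH:3]=[C:5]1C(F)F`. Its product is `CN1C(C(F)F)=CN(C2CC2)N1C`, where the carbon with the difluoromethyl group is bonded to the nitrogen at the far end of the chain from the cyclopropyl group.

So we have some questions for the board. How long are the two new bonds at each saddle point? How far has each one come? What barrier does each path have? And what, in the end, can we say sets the two saddle points apart?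

Take path 1. Bring the hydrogen-bearing carbon towards N2 and the other alkyne carbon towards N9, and let the structure relax to its saddle point. The optimised structure has N2-C3 at 2.03 Å and N9-C5 at 2.28 Å at the transition state of path 1. How far along are these two bonds? By bond order is meant the Wiberg bond order in the IAO basis, at B3LYP-D3(BJ)/def2-SVP. On that measure, N2-C3 has made 37% of its change in bond order at the transition state of path 1, and N9-C5 has made 26% of its change in bond order.

Now turn the alkyne round and do the same for path 2. Here the carbon with the difluoromethyl group meets N2, and the hydrogen-bearing carbon meets N9. This saddle point has N2-C5 at 2.18 Å and N9-C3 at 2.11 Å at the transition state of path 2. On the bond-order measure, N2-C5 has made 30% of its change in bond order, and N9-C3 has made 35% of its change in bond order.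

Next we need the heights of the two saddle points. Barriers are counted from the separated molecules; unless something else is named they are given in electronic energy, in the gas phase, at ωB97M-V/def2-TZVP//B3LYP-D3(BJ)/def2-SVP. Setting the two paths side by side, the barrier in electronic energy above the separated molecules at ωB97M-V/def2-TZVP//B3LYP-D3(BJ)/def2-SVP in the gas phase on path 1, 11.1 kcal/mol, and that on path 2, 11.3 kcal/mol, are about the same. Written as a gap, the barrier in electronic energy above the separated molecules at ωB97M-V/def2-TZVP//B3LYP-D3(BJ)/def2-SVP in the gas phase of path 2 and that of path 1 lie 0.2 kcal/mol apart, which counts as about the same. For our fork, path 1 and path 2 lie too close to name a winner.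

What can we still read from the two saddle points? Where do they sit on the way from the two molecules to the ring? In the calculation, the transition state is early in both paths. Which new bond is the shorter one within each structure? For the first orientation, N2-C3 at the transition state of path 1, 2.03 Å, is shorter than N9-C5, 2.28 Å. For the second, N9-C3 at the transition state of path 2, 2.11 Å, is shorter than N2-C5, 2.18 Å.

And what of the two closed rings? Here, the reaction energy in electronic energy between the separate, relaxed molecules of the two sides at ωB97M-V/def2-TZVP//B3LYP-D3(BJ)/def2-SVP in the gas phase on path 2, -58.4 kcal/mol, is higher than that on path 1, -60.7 kcal/mol.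

We finish the board with a second pair of barriers: the barrier in electronic energy above the separated molecules at B3LYP-D3(BJ)/def2-SVP in the gas phase on path 1, 6.8 kcal/mol, and that on path 2, 6.7 kcal/mol, are about the same.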